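`C#C[C@@H]1[NH:3][C@@H:9]1C`

Two bonds carry this step: C9-H9 breaks and N3-H9 forms. Nothing else in the skeleton is redrawn. The starting material, `C#C[C@@H]1[NH:3][C@@H:9]1C`, is a three-membered ring of one nitrogen and two carbons. One ring carbon bears an ethynyl group. The other ring carbon, C9, bears a methyl group and the hydrogen H9. N3 sits directly next to C9 and already holds one hydrogen of its own.

In the product, `C#C[C@@H]1[NH2+:3][C-:9]1C`, H9 has moved over to its neighbour. N3 now holds two hydrogens and is drawn with a positive charge, while C9 is left with three bonds and a negative charge. The molecule as a whole stays neutral, with the two formal charges on adjacent ring atoms.

The hydrogen travels between two atoms that are bonded to each other. At the saddle point the reacting atoms N3, H9 and C9 form a ring of three atoms.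

For a chemist who wants to use a calculated barrier for such a shift, two questions are open. How high is the climb from the neutral ring to that saddle point? And how does the answer move when the same saddle point, with the minima on both sides of it, is looked at again with other methods? A word on conventions comes before any energy: unless something else is named, an energy here is an electronic energy at B3LYP-D3(BJ)/def2-SVP in the gas phase, and a barrier is counted from the minimum at the reactant end of the path.

For the hydrogen shift, the calculation gives a barrier of 69.2 kcal/mol in electronic energy above the minimum at the reactant end of the path at B3LYP-D3(BJ)/def2-SVP in the gas phase. The charge-separated product is then the next thing to place, and here the calculation gives a reaction energy in electronic energy between the minima at the two ends of the path at B3LYP-D3(BJ)/def2-SVP in the gas phase that comes to 54.7 kcal/mol.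

Now the other levels, each as a single point on the same set of optimised structures. Leaving out the dispersion correction comes next, and the calculation gives a barrier of 69.6 kcal/mol in electronic energy above the minimum at the reactant end of the path at B3LYP/def2-SVP//B3LYP-D3(BJ)/def2-SVP in the gas phase. Set against the starting value, going from B3LYP-D3(BJ)/def2-SVP to B3LYP/def2-SVP//B3LYP-D3(BJ)/def2-SVP, in electronic energy in the gas phase, moves the barrier, counted from the minimum at the reactant end of the path, by 0.4 kcal/mol, which counts as about the same. For the product end, the same treatment gives a reaction energy in electronic energy between the minima at the two ends of the path at B3LYP/def2-SVP//B3LYP-D3(BJ)/def2-SVP in the gas phase that comes to 55.1 kcal/mol.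

What does the next level make of the same hydrogen shift? The calculation gives a barrier of 71.0 kcal/mol in electronic energy above the minimum at the reactant end of the path at M06-2X/def2-TZVP//B3LYP-D3(BJ)/def2-SVP in the gas phase. As for the shift, going from B3LYP-D3(BJ)/def2-SVP to M06-2X/def2-TZVP//B3LYP-D3(BJ)/def2-SVP, in electronic energy in the gas phase, raises the barrier, counted from the minimum at the reactant end of the path, by 1.8 kcal/mol. For the product end, the calculation gives a reaction energy in electronic energy between the minima at the two ends of the path at M06-2X/def2-TZVP//B3LYP-D3(BJ)/def2-SVP in the gas phase that comes to 54.1 kcal/mol.

One level remains. For the barrier, the calculation gives a barrier of 68.5 kcal/mol in electronic energy above the minimum at the reactant end of the path at ωB97M-V/def2-TZVP//B3LYP-D3(BJ)/def2-SVP in the gas phase. The product end comes out with a reaction energy in electronic energy between the minima at the two ends of the path at ωB97M-V/def2-TZVP//B3LYP-D3(BJ)/def2-SVP in the gas phase that comes to 53.5 kcal/mol. Against the level of the geometry, going from B3LYP-D3(BJ)/def2-SVP to ωB97M-V/def2-TZVP//B3LYP-D3(BJ)/def2-SVP, in electronic energy in the gas phase, moves the barrier, counted from the minimum at the reactant end of the path, by 0.7 kcal/mol, which counts as about the same.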